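I start with what is drawn. `CC[C:8](=[CH2:7])[CH:6]=[O:1]` has a terminal methylene, C7, double-bonded to C8. C8 carries an ethyl group and the aldehyde carbon C6. C6 bears one hydrogen and is double-bonded to O1. So the chain O1, C6, C8, C7 is a conjugated four-atom unit, with the ethyl group on an inner atom. The partner is `C1[CH:4]=[CH:5]1`, a three-membered ring. Its double bond joins C4 and C5, each with one hydrogen, and a methylene closes the ring.

What must happen? C7-C4 forms. O1-C5 forms. Those are the two new bonds. The product `CC[C:8]1=[CH:6][O:1][C@H:5]2C[C@H:4]2[CH2:7]1` holds a six-membered ring of O1, C6, C8, C7, C4 and C5, and the three-membered ring stays on it. C8-C6 rises to a double bond. C7-C8 drops to a single bond, C6-O1 drops to a single bond, and C4-C5 drops to a single bond.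

So where is the fork? Both paths make and change the same bonds. They go by the names endo and exo. The endo path is `CC[C:8](=[CH2:7])[CH:6]=[O:1].C1[CH:4]=[CH:5]1>>CC[C:8]1=[CH:6][O:1][C@H:5]2C[C@H:4]2[CH2:7]1`. The exo path is `CC[C:8](=[CH2:7])[CH:6]=[O:1].C1[CH:4]=[CH:5]1>>CC[C:8]1=[CH:6][O:1][C@@H:5]2C[C@@H:4]2[CH2:7]1`. The two drawings differ at C4 and C5 alone, but their products are just mirror images, and each path gives both enantiomers.

The forecaster reasoned that the difference in barrier would hinge on how the methylene bridge of the small ring would be oriented toward the four-atom unit. It reasoned that in the endo arrangement the two methylene hydrogens would lean toward the oxygen and the carbon skeleton of the enal. The forecaster judged that this contact would be mildly attractive. The forecaster expected that the exo arrangement would lose this contact and would gain nothing in return. The forecaster thought that the short four-atom unit would keep the stabilisation modest. The forecaster expected that the endo transition state would lie below the exo one. It guessed a definite figure for the gap between them.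

What follows is electronic energy at ωB97M-V/def2-TZVP on geometries from B3LYP-D3(BJ)/def2-SVP in the gas phase wherever nothing else is named, with each barrier counted from the separated molecules. On the order of the two barriers, the blind forecast that the endo path would have the lower barrier holds: the barrier in electronic energy above the separated molecules at ωB97M-V/def2-TZVP//B3LYP-D3(BJ)/def2-SVP in the gas phase on the endo path, 14.5 kcal/mol, is lower than that on the exo path, 18.8 kcal/mol. The blind forecast of 1.5 kcal/mol for the gap by which the endo path would lie below the other, both barriers taken in electronic energy above the separated molecules at ωB97M-V/def2-TZVP//B3LYP-D3(BJ)/def2-SVP in the gas phase, came out 2.8 kcal/mol too small.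

Now I walk each path to its saddle point. Charges are IAO charges and bond orders are Wiberg bond orders in the IAO basis, at B3LYP-D3(BJ)/def2-SVP. The endo path comes to 2.14 Å for C7-C4 and 2.29 Å for O1-C5 at the endo transition state. C7-C4 is further along than O1-C5 at the endo transition state. I take the exo path the same way. There I find 2.15 Å for C7-C4 and 2.26 Å for O1-C5 at the exo transition state. The reacting atoms form a ring of six atoms in both. The transition state is early in both paths.

I commit on the gap now. The barrier in electronic energy above the separated molecules at ωB97M-V/def2-TZVP//B3LYP-D3(BJ)/def2-SVP in the gas phase of the endo path lies 4.3 kcal/mol below that of the exo path. The endo path is favoured over the exo path, of the paths computed.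

Where do the two saddle points part? I check the shared items once. The two paths are about the same in the C7-C4 distance, the charge on O1, the charge on C4 and the charge on C5, all at the transition state. C7 is the atom I read next. The endo path carries -0.22 e on C7 at the endo transition state, and the exo path carries -0.20 e on C7 at the exo transition state.

Now the two sides of the reaction. The reaction energy in electronic energy between the separate, relaxed molecules of the two sides at ωB97M-V/def2-TZVP//B3LYP-D3(BJ)/def2-SVP in the gas phase on the exo path, -53.3 kcal/mol, and that on the endo path, -53.3 kcal/mol, are about the same. One more look at the barriers. The barrier in electronic energy above the separated molecules at B3LYP-D3(BJ)/def2-SVP in the gas phase on the exo path, 12.0 kcal/mol, is higher than that on the endo path, 8.3 kcal/mol.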